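Begin with what is drawn. The alcohol `FC(F)[CH2:7][OH:9]` carries a difluoromethyl group on C7, and C7 also holds H7 while O9 holds H9. The imine `CC[N:3]=[C:8](C)C` has two methyl groups on C8 and an ethyl group on N3; the imine `C[C:8](C)=[N:3]c1ccc(Cl)cc1` has two methyl groups on C8 and a 4-chlorophenyl ring on N3. Nothing else differs between the two reactions. The drawn reaction `FC(F)[CH2:7][OH:9].CC[N:3]=[C:8](C)C>>FC(F)[CH:7]=[O:9].CC[NH:3][CH:8](C)C` and its twin `FC(F)[CH2:7][OH:9].C[C:8](C)=[N:3]c1ccc(Cl)cc1>>FC(F)[CH:7]=[O:9].C[CH:8](C)[NH:3]c1ccc(Cl)cc1` need two bonds to form, H7-C8 and H9-N3, and two to break, H7-C7 and O9-H9. The varied group stands on N3, an atom that gains a bond, and N3 is joined to C8, the atom that receives H7.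

What might such a group do? The forecaster reasoned that the arrival of H7 at C8 would control the barrier. It reasoned that an aryl ring on N3 would pull electron density out of the carbon-nitrogen double bond. The para chlorine was thought to reinforce this pull. C8 should then be more electron-poor and should accept H7 more readily. The ethyl group was thought to make C8 less electrophilic. The forecaster argued that the ring would also lower the basicity of N3 and stabilise the starting imine. It judged that these opposing effects would only partly cancel the activation of C8. The forecaster concluded that the 4-chlorophenyl member should have the lower barrier. The forecaster guessed a figure for the gap between the members.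

The level is ωB97M-V/def2-TZVP//B3LYP-D3(BJ)/def2-SVP in the gas phase, the energies are given in electronic energy and a barrier is counted from the separated molecules, unless something else is named. On the ranking of the two members, the blind forecast that the 4-chlorophenyl member would have the lower barrier does not hold: the barrier in electronic energy above the separated molecules at ωB97M-V/def2-TZVP//B3LYP-D3(BJ)/def2-SVP in the gas phase for the ethyl member, 25.0 kcal/mol, is lower than that for the 4-chlorophenyl member, 28.6 kcal/mol. The barrier in electronic energy above the separated molecules at ωB97M-V/def2-TZVP//B3LYP-D3(BJ)/def2-SVP in the gas phase of the 4-chlorophenyl member lies 3.6 kcal/mol above that of the ethyl member. The blind forecast of 2.0 kcal/mol for the gap by which the 4-chlorophenyl member would lie below the other, both barriers taken in electronic energy above the separated molecules at ωB97M-V/def2-TZVP//B3LYP-D3(BJ)/def2-SVP in the gas phase, came out 5.6 kcal/mol too large.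

A barrier alone says nothing about the bonds, and those have to be looked at one by one. The bond orders are of Wiberg's kind, in the IAO basis and the charges are IAO charges, at B3LYP-D3(BJ)/def2-SVP. The varied group stands on N3. The bond to ask about next is H9-N3, the new bond at that atom. How far has it come against the two bonds to H7? H9-N3 is further along than H7-C8 at the transition state of the ethyl member, and H9-N3 is further along than H7-C7 at the transition state of the ethyl member. At the transition state of the 4-chlorophenyl member, H9-N3 is further along than H7-C8, and at the transition state of the 4-chlorophenyl member, H7-C7 is less advanced than H9-N3.

Does the breaking bond on the oxygen keep pace with it? At the transition state of the ethyl member, O9-H9 and H9-N3 are about equally far along, and O9-H9 and H9-N3 are about equally far along at the transition state of the 4-chlorophenyl member. What of the two bonds to H7, taken against each other? At the transition state of the ethyl member, H7-C7 and H7-C8 are about equally far along, and H7-C7 and H7-C8 are about equally far along at the transition state of the 4-chlorophenyl member.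

Where on the path does each saddle point stand? The transition state is central in both members. Do the charges on the reacting atoms, or the evenness of the bond changes, separate the two members? The two members are about the same in the mean share of their change in bond order that the four forming and breaking bonds have made, the charge on H7, the charge on C7, the charge on O9, the charge on H9, the charge on C8, the charge on N3 and the synchronicity, all at the transition state.

Where does the step end? The reaction energy in electronic energy between the separate, relaxed molecules of the two sides at ωB97M-V/def2-TZVP//B3LYP-D3(BJ)/def2-SVP in the gas phase for the ethyl member, 5.0 kcal/mol, is higher than that for the 4-chlorophenyl member, 3.6 kcal/mol.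

A sceptic wants the barriers once more, by the method that made the geometries. The barrier in electronic energy above the separated molecules at B3LYP-D3(BJ)/def2-SVP in the gas phase for the ethyl member, 13.3 kcal/mol, is lower than that for the 4-chlorophenyl member, 16.2 kcal/mol.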